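Let us begin at the reactant end of the path, where no bond has started to change, with the whole step on the board: `CCc1cc[c:4]([N:5]=[N+:9]=[N-:8])[n:2]c1>>CCc1cc[c:4]2[n:5][n:9][n:8][n:2]2c1`. As drawn, from left to right, this step is an azide-tetrazole ring closure.

Read the left side with me. What do you see? A six-membered ring with one nitrogen in it and an ethyl group on one of its carbons. Now the labels. N2 is the ring nitrogen, and C4 is its ring neighbour. C4 carries the azide group, a chain of three nitrogens: N5 is bonded to C4, N9 stands in the middle with a formal plus charge, and N8 stands at the end of the chain with a formal minus charge.

Now the right side. What is new there? The drawing has a second ring, and that ring is five-membered. Its atoms are C4, N5, N9, N8 and N2, so the end of the chain has reached the ring nitrogen. Which bond is new, then? N2-N8 forms, and it is the one bond that forms. Does anything break? The drawing says no: N8 stays bonded to N9, and N5 stays bonded to C4. In the Kekulé form, C4-N5 becomes double, and N5-N9 and C4-N2 end as single bonds; N9-N8 stays double in that form, but like C4-N5 it counts among the bonds that change, and the measure for that is a computed bond order. The charges are IAO charges and the bond orders are of Wiberg's kind, in the IAO basis.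

What stays open? How high is the barrier on the way to N2-N8? Where on the path does the transition state lie? Do the bonds change in one stage or in several? You need one convention for the energies. The level is B3LYP-D3(BJ)/def2-SVP in the gas phase and the energies are given in electronic energy, unless something else is named; a barrier is counted from the minimum at the reactant end of the path.

Start with the position. Where does the transition state lie? The transition state lies at 47% of the stretch of the path in which the bonds change. And how does it stand when you judge it by the bonds? Judged by how far the bond changes have come, the transition state is early. Now look at the pair N2 and N8, the two atoms of the new bond. At 47% of the stretch of the path in which the bonds change the electronic energy at B3LYP-D3(BJ)/def2-SVP in the gas phase is 20.4 kcal/mol above the minimum at the reactant end of the path, with N2-N8 at 1.98 Å (bond order 0.45). What does the climb cost, then? The calculation has a barrier in electronic energy above the minimum at the reactant end of the path at B3LYP-D3(BJ)/def2-SVP in the gas phase that comes to 20.4 kcal/mol. Right beside it stands a barrier in electronic energy above the minimum at the reactant end of the path at ωB97M-V/def2-TZVP//B3LYP-D3(BJ)/def2-SVP in the gas phase that comes to 19.9 kcal/mol.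

Keep your eye on the new bond and go on along the stretch. Where does N2-N8 reach the middle of its change? N2-N8 reaches half of its change at 60% of the stretch of the path in which the bonds change. And the stages? Along the path the bonds change in one stage. Now take one more look at N2 and N8. At 98% of the stretch of the path in which the bonds change the electronic energy at B3LYP-D3(BJ)/def2-SVP in the gas phase is 4.9 kcal/mol above the minimum at the reactant end of the path, with N2-N8 at 1.43 Å (bond order 1.11). The point at 98% of that stretch is not the path's end: its energy stands 4.1 kcal/mol above the minimum at the product end of the path. The step has a reaction energy of 0.8 kcal/mol in electronic energy between the minima at the two ends of the path at B3LYP-D3(BJ)/def2-SVP in the gas phase. This step's reaction energy is better taken from ωB97M-V/def2-TZVP, which on the same geometries gives -5.2 kcal/mol. In electronic energy the step is therefore downhill, not uphill.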